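On seeing `C/C(N([C:5]([O:7][C:4](C)([CH3:3])C)=[O:9])c1ccc2nn(CC)cc2c1)=C1/C(C=C(C)OC1=O)=O>>c1(N(/C(=C2\C(=O)C=C(C)OC2=O)C)[C:5]([OH:9])=[O:7])ccc2nn(cc2c1)CC.C[C:4](=[CH2:3])C`, the forecaster thought of a single concerted event brought on by heat. The drawing shows a loss of isobutene from a tert-butyl carbamate. Read off the drawing, the nitrogen on the left carries the carbonyl carbon C5, which bears O9 as its double-bonded oxygen and O7 as its single-bonded one. O7 is joined to the tertiary carbon C4, and C3 is one of the methyl carbons on C4, with H3 among its hydrogens. On the right, the former H3 sits on O9, C5-O9 is now a single bond and C5-O7 a double bond, while C4 and C3 are the double-bonded carbons of the alkene. Three bonds are marked for change: O9-H3 forms, and O7-C4 and C3-H3 break.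

The forecaster pictured a cyclic transition state in which O9 would take H3 from C3 as O7-C4 broke. It reasoned that the tertiary centre C4 could carry considerable positive charge. It expected O7-C4 to stretch well ahead of the hydrogen transfer. The transition state should then be polar, with a cation-like tert-butyl part paired with a carbamate-like anion.

The forecaster then turned to the nitrogen. It reasoned that the aryl group and the alkylidene pyranedione would leave the lone pair only weakly donated into the carbonyl. That should make O9 somewhat less basic. The forecaster judged that the departing fragment would also be a better leaving group, and that this effect should count for more. The forecaster concluded that the carbamate should be slightly easier to cleave than a simple tert-butyl ester. It assumed that only a few rotors would freeze, so the free energy barrier should lie close to the enthalpic one.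

For H3 the forecaster expected a nearly shared proton. It reasoned that the transfer would run behind the heavy-atom cleavage, and that H3 would stay slightly closer to C3 than to O9.

Now for the calculation. Both energies and geometries were computed with a neural network potential, OrbMol v2. The potential was trained to match ωB97M-V/def2-TZVPD. Each electronic energy includes a correction from a small network trained on similar steps at the potential's target DFT level. Counting starts at the reactant-side minimum, with gas-phase free energy (Grimme's treatment of low modes, at 298 K and 1 atm). Reactant and products differ by a 9.1 kcal/mol reaction energy, between the minima at either end, where the products remain together as one complex. The transition state of this carbamate comes with a 33.4 kcal/mol barrier. The blind guess of 36.0 kcal/mol for the barrier proved 2.6 kcal/mol too high. The barrier belongs to one initial conformer.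

Next comes the geometry. The reactant has O7-C4 at 1.47 Å at the path's start and a C3-H3 distance of 1.09 Å at the start of the path. The saddle point has an O7-C4 length of 2.32 Å. Wiberg bond orders come from GFN2-xTB. For that same carbon-oxygen bond and its neighbour in the alkene, the optimised structure shows an O7-C4 bond order of 0.12 at the saddle and a C4-C3 bond order of 1.38. Around C5 there stand a C5-O9 bond order of 1.41 and a C5-O7 bond order of 1.55. The hydrogen between carbon and oxygen has a C3-H3 bond order of 0.56 and an O9-H3 bond order of 0.24.

On the carbon side of that hydrogen, the saddle point shows a C3-H3 distance of 1.23 Å at the transition state. The forecast of 1.29 Å for C3-H3 lay 0.06 Å too long.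

On the oxygen side, the product has O9-H3 measuring 0.98 Å at the path's end. The saddle point has O9-H3 measuring 1.44 Å. The guess of 1.36 Å for O9-H3 ended up 0.08 Å too short. The thermal terms come from the potential without the correction.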